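`COc1cccc(-c2cc[c:8]([N+:4]#[C-:9])cc2)c1`

Notes to self: one saddle point, several levels. Reading the structures: N4 sits on C8, a carbon of a benzene ring, and C9 sits on N4 as the terminal atom of the group, with the formal negative charge on C9 and the formal positive charge on N4. Para to C8, the ring bears a second benzene ring, and that ring has a methoxy group meta to the link between the two rings. The step as drawn: `COc1cccc(-c2cc[c:8]([N+:4]#[C-:9])cc2)c1>>COc1cccc(-c2cc[c:8]([C:9]#[N:4])cc2)c1`.

As drawn, from left to right, this step is a rearrangement of an isocyanide to a nitrile.

Reading both sides: C8-C9 forms and C8-N4 breaks. The two atoms of the group stay joined to each other, and the ring now holds the group through C9, with N4 as the terminal atom.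

The saddle point and the minima on both sides were optimised at B3LYP-D3(BJ)/def2-SVP, and every other level here is a single point on those geometries. What is open: how high is the barrier at each level, how far apart do the numbers lie, and what is the reaction energy at each?

Barriers are counted from the reactant at its lowest located minimum; unless something else is named they are given in electronic energy, in the gas phase, at B3LYP-D3(BJ)/def2-SVP. The geometry's own level gives a barrier of 42.0 kcal/mol in electronic energy above the reactant at its lowest located minimum at B3LYP-D3(BJ)/def2-SVP in the gas phase. Its closest neighbour by name has a barrier of 41.6 kcal/mol in electronic energy above the reactant at its lowest located minimum at B3LYP/def2-SVP//B3LYP-D3(BJ)/def2-SVP in the gas phase. The next two levels share a basis set. The first of these yields a barrier of 37.8 kcal/mol in electronic energy above the reactant at its lowest located minimum at PBE0-D3(BJ)/def2-TZVP//B3LYP-D3(BJ)/def2-SVP in the gas phase. The second of these stands at a barrier of 37.2 kcal/mol in electronic energy above the reactant at its lowest located minimum at ωB97M-V/def2-TZVP//B3LYP-D3(BJ)/def2-SVP in the gas phase. The last two levels share a different basis set. Of this pair, the first comes to a barrier of 37.3 kcal/mol in electronic energy above the reactant at its lowest located minimum at M06-2X/6-311+G(d,p)//B3LYP-D3(BJ)/def2-SVP in the gas phase. The second of the pair has a barrier of 38.3 kcal/mol in electronic energy above the reactant at its lowest located minimum at ωB97X-D/6-311+G(d,p)//B3LYP-D3(BJ)/def2-SVP in the gas phase.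

Now the two sides of the reaction as relaxed molecules, in the same order of levels. The geometry's own level has a reaction energy of -19.4 kcal/mol in electronic energy between the separate, relaxed molecules of the two sides at B3LYP-D3(BJ)/def2-SVP in the gas phase, and its neighbour by name has a reaction energy of -19.6 kcal/mol in electronic energy between the separate, relaxed molecules of the two sides at B3LYP/def2-SVP//B3LYP-D3(BJ)/def2-SVP in the gas phase. The first pair sharing a basis set brings a reaction energy of -21.4 kcal/mol in electronic energy between the separate, relaxed molecules of the two sides at PBE0-D3(BJ)/def2-TZVP//B3LYP-D3(BJ)/def2-SVP in the gas phase, then a reaction energy of -19.9 kcal/mol in electronic energy between the separate, relaxed molecules of the two sides at ωB97M-V/def2-TZVP//B3LYP-D3(BJ)/def2-SVP in the gas phase. The remaining pair brings a reaction energy of -19.9 kcal/mol in electronic energy between the separate, relaxed molecules of the two sides at M06-2X/6-311+G(d,p)//B3LYP-D3(BJ)/def2-SVP in the gas phase, then a reaction energy of -21.1 kcal/mol in electronic energy between the separate, relaxed molecules of the two sides at ωB97X-D/6-311+G(d,p)//B3LYP-D3(BJ)/def2-SVP in the gas phase.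

Last, each level set against the geometry's own, for the barrier. Starting with the neighbour by name, in electronic energy in the gas phase, the change from B3LYP-D3(BJ)/def2-SVP to B3LYP/def2-SVP//B3LYP-D3(BJ)/def2-SVP moves the barrier, counted from the reactant at its lowest located minimum, by 0.4 kcal/mol, which counts as about the same. For the first level of the next pair, in electronic energy in the gas phase, the change from B3LYP-D3(BJ)/def2-SVP to PBE0-D3(BJ)/def2-TZVP//B3LYP-D3(BJ)/def2-SVP lowers the barrier, counted from the reactant at its lowest located minimum, by 4.2 kcal/mol. For its partner, in electronic energy in the gas phase, the change from B3LYP-D3(BJ)/def2-SVP to ωB97M-V/def2-TZVP//B3LYP-D3(BJ)/def2-SVP lowers the barrier, counted from the reactant at its lowest located minimum, by 4.8 kcal/mol. Then the final pair: in electronic energy in the gas phase, the change from B3LYP-D3(BJ)/def2-SVP to M06-2X/6-311+G(d,p)//B3LYP-D3(BJ)/def2-SVP lowers the barrier, counted from the reactant at its lowest located minimum, by 4.7 kcal/mol. And for the very last level, in electronic energy in the gas phase, the change from B3LYP-D3(BJ)/def2-SVP to ωB97X-D/6-311+G(d,p)//B3LYP-D3(BJ)/def2-SVP lowers the barrier, counted from the reactant at its lowest located minimum, by 3.8 kcal/mol.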